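`CC(C)(C)O[C:8]1=[C:4](C)[N:1](C)[C:9](=[O:2])[C:6]1=O`

Keep your eye on two bonds, N1-C9 and C9-C6, as you read the reaction: `CC(C)(C)O[C:8]1=[C:4](C)[N:1](C)[C:9](=[O:2])[C:6]1=O>>CC(C)(C)O[C:8](/[C:4](C)=[N:1]/C)=[C:6]=O.[C-:9]#[O+:2]`. As drawn, from left to right, this step is a loss of carbon monoxide from a pyrrole-2,3-dione to an imidoylketene. Both of those bonds break, and you will find no bond made between atoms that start apart. What is the reactant? It is `C[C:4]1=[C:8](OC(C)(C)C)[C:6](=O)[C:9](=[O:2])[N:1]1C`, a five-membered ring running N1, C9, C6, C8, C4 and back to N1. N1 and C4 each carry a methyl group, C8 carries the oxygen of a tert-butoxy group, C6 carries a ketone oxygen, C9 carries O2 as a carbonyl oxygen, and a double bond joins C8 and C4. What leaves? C9 leaves with O2 as `[C-:9]#[O+:2]`, with a formal negative charge on C9 and a formal positive charge on O2, and C9-O2 rises to a triple bond. And the open chain, `C/[N:1]=[C:4](\C)[C:8](=[C:6]=O)OC(C)(C)C`? There N1-C4 rises to a double bond, C8-C4 drops to a single bond, and C6-C8 rises to a double bond. You now find C6 in a ketene unit, with double bonds to C8 and to its oxygen. The level is B3LYP-D3(BJ)/def2-SVP throughout, and the kind of energy is electronic; every barrier is taken from the reactant at its lowest located minimum; no structure was relaxed in a solvent model: each such model acts on the gas-phase geometries as they are. For this step a barrier of 57.2 kcal/mol in a conductor-like polarizable continuum model of acetonitrile stands beside one of 58.6 kcal/mol in the SMD (solvation model based on density) continuum model of acetonitrile: the change of model shifts the barrier by +1.4 kcal/mol. With 245 steps of this class counted, the shifts centre on a median of +1.6 kcal/mol, with eight of ten inside +1.3 kcal/mol to +1.9 kcal/mol; this step, itself counted, lies within that span. As for a further step of this class, the class's rule gives that step's barrier in the SMD model of acetonitrile as the one in the conductor-like model of acetonitrile plus 1.6 kcal/mol, the margin being 0.3 kcal/mol, the farthest that the span runs from its median; that margin is on the change of model alone. With this step's own numbers the rule reads 57.2 kcal/mol plus 1.6 kcal/mol, or 58.8 kcal/mol; computed in the SMD model of acetonitrile, the barrier is 58.6 kcal/mol; the gap, 0.2 kcal/mol, lies inside the margin; with nothing added the gap would be 1.4 kcal/mol.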